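Shown `CC[C:4](=O)[O:9]/[CH:1]=[N:5]/C(C)(C)C>>CC[C:4](=O)[N:5](C(C)(C)C)[CH:1]=[O:9]`, the forecaster thought of a single elementary step. The step drawn here, read from left to right, is a Mumm rearrangement. On the left, C4 is bonded to O9 and C1 is doubly bonded to N5. On the right, C4 is bonded to N5 and C1 is doubly bonded to O9. So N5-C4 forms and O9-C4 breaks, C1-N5 drops to a single bond and C1-O9 rises to a double bond. An ethyl group stays on C4 and a tert-butyl group stays on N5.

What shape should the saddle point take? The forecaster reasoned that making and breaking bonds at one carbon in one step would need a ring of O9, C1, N5 and C4. It reasoned that the lone pair of N5 would attack C4 while the carbon-oxygen single bond stretched.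

How high should the climb be? The forecaster judged that closing such a ring would be costly. It expected the angle at C4 to be pinched. The tert-butyl group on N5 should stand in the way of the incoming acyl group and its ethyl substituent. The ethyl group should also make C4 slightly less electrophilic. The forecaster inferred its barrier from these features together, with no tetrahedral intermediate to assist.

How long should the two partial bonds be, and what kind of transition state should they make? The forecaster reasoned that the tight ring would force both bonds toward similar lengths. It expected N5-C4 to be the longer of the two. It judged the transition state central, neither early nor late.

How high is the climb in the calculation? The level is ωB97M-V/def2-TZVP//B3LYP-D3(BJ)/def2-SVP in the gas phase, the energies are given in enthalpy and a barrier is counted from the reactant at its lowest located minimum, unless something else is named. The computed path has a 22.0 kcal/mol barrier above the reactant at its lowest located minimum, in enthalpy at ωB97M-V/def2-TZVP//B3LYP-D3(BJ)/def2-SVP in the gas phase. The blind forecast of 28.0 kcal/mol for the barrier in enthalpy above the reactant at its lowest located minimum at ωB97M-V/def2-TZVP//B3LYP-D3(BJ)/def2-SVP in the gas phase turned out 6.0 kcal/mol too high. The step ends with a reaction energy of -7.6 kcal/mol between the reactant and the product, each at its lowest located minimum, in enthalpy at ωB97M-V/def2-TZVP//B3LYP-D3(BJ)/def2-SVP in the gas phase.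

How long are the two bonds? The optimised structure has N5-C4 measuring 1.94 Å at the transition state. The forecast of 1.95 Å for N5-C4 turned out 0.01 Å too long, which counts as a hit. The new bond ends with N5-C4 measuring 1.43 Å at the product end of the path. The breaking bond starts out with O9-C4 measuring 1.39 Å at the reactant end of the path. Next comes O9-C4 measuring 1.78 Å at the transition state. The forecast of 1.85 Å for O9-C4 turned out 0.07 Å too long, which counts as a hit.

What motion carries the molecule across the saddle point? The calculation finds a single imaginary frequency of 346i cm-1. In that mode, N5-C4 makes up 35% of the stretching of the two forming and breaking bonds in the imaginary mode, and O9-C4 makes up 65% of the stretching of the two forming and breaking bonds in the imaginary mode.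

Where do the charges and the bonds stand at that point? The bond orders are of Wiberg's kind, in the IAO basis and the charges are IAO charges, at B3LYP-D3(BJ)/def2-SVP. The oxygen carries -0.32 e on O9 at the reactant end of the path and -0.44 e on O9 at the transition state. For the nitrogen the pair is -0.33 e on N5 at the reactant end of the path and -0.29 e on N5 at the transition state. The acyl carbon has 0.53 e on C4 at the reactant end of the path and 0.50 e on C4 at the transition state. The two reacting bonds appear with N5-C4 with a bond order of 0.40 and O9-C4 with a bond order of 0.47. The two bonds at C1 appear with C1-O9 with a bond order of 1.31 and C1-N5 with a bond order of 1.61.

How far along the way does that put the reacting bonds? N5-C4 has covered 38% of the way to its product bond order, and O9-C4 has covered 52% of the way to its product bond order. On average the two forming and breaking bonds stand at 45% of their change in bond order. The blind forecast that the transition state would be central holds: this is a central transition state.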